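Notes to self on one step. The forecaster could see the structures, the bonds that change, the level and the medium; it could see no number from the calculation. The reaction as drawn: `N1(C(=O)/C=C/c2c(=O)oc3c(cc(cc3)OC)[c:2]2[O-:1])CCC=CC1=O.[CH3:8][Cl:3]>>O=C1N(C(/C=C/c2[c:2](c3c(ccc(c3)OC)oc2=O)[O:1][CH3:8])=O)CCC=C1.[Cl-:3]`. The change drawn is a displacement of halide from an alkyl halide by an aryloxide.

Reading the drawing: the substrate has a six-membered lactone ring fused to a benzene ring that bears a methoxy group. A vinyl link joins the lactone ring to an acyl group on the nitrogen of a second six-membered ring. The negative charge is drawn on O1, which sits on C2. In the chloromethane, C8 is bonded to Cl3. O1-C8 forms and C8-Cl3 breaks. In the product O1 is an ether oxygen between C2 and C8, and chloride stands apart.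

The forecaster pictured O1 attacking C8 from the back. It reasoned that the main question was how good a nucleophile O1 would be. The forecaster judged O1 a poor nucleophile because its charge was spread into the lactone carbonyl and the imide acyl group and, it mistakenly thought, the fused benzene ring, which is in fact only cross-conjugated at C2. It reasoned that the oxygen would have to give up much of that spreading in bonding to C8. It expected little driving force for the step. The forecaster concluded that the weak nucleophile and the small driving force would set the barrier. The forecaster reasoned that C8-Cl3 would be stretched beyond a normal single bond at the saddle point and that O1-C8 would be clearly longer than a finished ether bond.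

Now the calculation. Geometries and energies were taken from the neural network potential OrbMol v2. Gas-phase electronic energy is meant, counted from the complex of the two partners, where nothing else is named.

For this step the computation yields a barrier that comes to 27.3 kcal/mol. The blind guess of 27.0 kcal/mol for the barrier proved 0.3 kcal/mol too low. A single starting conformer lies behind the barrier.

On how far the bonds have changed: the charges and the Wiberg bond orders stem from GFN2-xTB. The saddle point carries O1-C8 with a bond order of 0.48 at the transition state and C8-Cl3 with a bond order of 0.37. Next to them stands C2-O1 with a bond order of 1.30.

Now the lengths. The product has O1-C8 of length 1.45 Å at the path's product end, and the saddle point has an O1-C8 separation of 1.86 Å at the saddle. The forecast of 1.93 Å for O1-C8 was 0.07 Å too long.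

For the other bond, the reactant has a C8-Cl3 distance of 1.80 Å at the reactant end of the path, and the saddle point has C8-Cl3 of length 2.42 Å at the saddle. The guess of 2.17 Å for C8-Cl3 proved 0.25 Å too short. The potential aims to copy ωB97M-V in def2-TZVPD.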